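`N#C[CH2:5][C:6]([N:3]1[CH2:4]CC(c2nc(no2)-c2sccc2)C[CH2:1]1)=[O:2]`

On the carbonyl carbon C6 sit the oxygen O2 and a cyanomethyl arm, whose methylene C5 carries the nitrile. On the nitrogen N3 sit the ring methylenes C1 and C4 of a piperidine. Across the ring from N3, a ring carbon bears an oxadiazole, and that oxadiazole carries a thiophene, which puts these aromatic rings at the opposite end of the molecule from the nitrile. Here is the whole molecule: `N#C[CH2:5][C:6]([N:3]1[CH2:4]CC(c2nc(no2)-c2sccc2)C[CH2:1]1)=[O:2]`. The step is a turn about the carbon-nitrogen bond of a tertiary amide. The drawing leaves several things open. Which ring methylene faces O2 at each end of the turn? Where do C1 and C4 sit at the top, and does the cyanomethyl arm stay put while the ring goes round? What becomes of N3 and of C6-N3 on the way up, and what does the passage cost? Behind both energies and geometries stands OrbMol v2 (a neural network potential). Take the ends first. C1 and C4 trade places: C1 is on the side of O2 in the starting form, C4 in the final form. The drawing makes C1 and C4 equivalent: the two ends differ only in how the rest is folded. The torsions then follow the turn. In the starting form the dihedral angle O2-C6-N3-C1 is about -5°, at the top of the barrier -66°, in the final form about 180°. The torsion O2-C6-N3-C4 reads 61° at the top of the barrier, against about 175° in the starting form and about 0° in the final form. At the top of the barrier C1 and C4 straddle the carbonyl plane and lean toward O2. Now the atoms around the turning bond. C6-N3 reads 1.43 Å at the top of the barrier, against 1.35 Å in the starting form and 1.35 Å in the final form. C6-O2 is 1.22 Å in the starting form, 1.20 Å at the top of the barrier and 1.22 Å in the final form. The angle sum at N3 is 360° in the starting form, about 335° at the top of the barrier and 360° in the final form. The last geometry note concerns the other neighbour of the carbonyl. C6-C5 goes from 1.53 Å in the starting form to 1.52 Å at the top of the barrier and to 1.54 Å in the final form. C5-C6 turns as well on the way. Now the cost. The measure is gas-phase electronic energy, from the first minimum, where nothing else is named. The turn takes a climb of 18.3 kcal/mol in electronic energy to the saddle point, and the same passage carries a barrier of 17.9 kcal/mol in free energy (298 K, one atmosphere, low modes treated after Grimme). The barrier comes from a single starting conformer. The end minus the start comes to 0.4 kcal/mol in electronic energy, and the two count as level. Just one of the two ways over the top was calculated. In free energy at 298 K the end lies at 0.3 kcal/mol against the start. OrbMol v2 approximates ωB97M-V/def2-TZVPD.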